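I begin with what the forecaster had. It had the drawn structures and the bonds that change. It had no number from the calculation, neither an energy nor a length. I read the drawing the same way.

Here is the step: `Clc1c(c(Cl)cc(O)c1)[C@@H]([NH2+:1][C@:10](OC(C)(C)C)(Oc1ccccc1)[O-:8])CC[C@@H](N)c1c(cc(cc1Cl)O)Cl.[c:7]1(=[O:9])cccc[nH:6]1>>O([C@:10]([NH:1][C@@H](CC[C@H](c1c(cc(cc1Cl)O)Cl)N)c1c(Cl)cc(O)cc1Cl)(OC(C)(C)C)[OH:8])c1ccccc1.c1ccc[n:6][c:7]1[OH:9]`

On the left, C10 carries a tert-butoxy oxygen, a phenoxy oxygen, O8 and N1. O8 bears a formal negative charge. N1 bears a formal positive charge and holds H1. In the pyridone, N6 holds H6 and C7 carries O9. On the right, O8 holds the former H6 and O9 holds the former H1. Two bonds form, O8-H6 and H1-O9. Two bonds break, N1-H1 and N6-H6.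

The step is a proton relay via 2-pyridone that turns a zwitterionic tetrahedral adduct into the neutral form.

Now the forecaster's reasoning. The forecaster pictured both transfers in one cyclic array. It reasoned that charges separated on nearby atoms would make the reactant very unstable in the gas phase. It reasoned that neutralising them should release a great deal of energy despite the supposed cost of what it mistook for the less favourable tautomer; in the gas phase, the free hydroxypyridine is slightly more stable than the pyridone. The forecaster concluded that so steep a step should have a low barrier. It argued that the cost would come mostly from distorting the cyclic array. It reasoned that the alkoxide at O8 was the strongest driving force, so H6 should be well over toward O8 at the saddle point. The forecaster expected H1 to be slightly less advanced, with N1-H1 clearly stretched by the negative charge developing on O9.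

Now I turn to the calculation.

The origin of both geometries and energies is OrbMol v2, which is a neural network potential.

Barriers start from the minimum on the reactant side, as gas-phase electronic energy; at the start of the path the molecules form a single complex.

How high is the saddle point? This step carries a barrier of 5.6 kcal/mol, and the blind guess of 3.0 kcal/mol for the barrier was 2.6 kcal/mol too low. Across the whole step, the calculation yields a -3.7 kcal/mol reaction energy between the two end minima, with the products still together as one complex. The start is one located arrangement of the partners, in one conformer, which need not be the lowest.

I take H6 next. The reactant has N6-H6 measuring 1.05 Å at the start of the path. Then comes N6-H6 at 1.35 Å at the saddle point. At the oxygen that receives H6, the optimised structure shows O8-H6 of length 1.15 Å in the transition structure, and the forecast of 1.20 Å for O8-H6 turned out 0.05 Å too long. The product has O8-H6 of length 0.99 Å at the path's product end.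

The bond orders are of Wiberg's kind, taken from GFN2-xTB. For H6, I read a bond order of 0.51 for O8-H6 in the transition state and a bond order of 0.35 for N6-H6. The two carbon-oxygen bonds show a bond order of 1.12 for C10-O8 and a bond order of 1.36 for O9-C7.

I turn to H1. At O9 I find a bond order of 0.27 for H1-O9. The same structure has H1-O9 at 1.39 Å at the saddle point. The product has H1-O9 of length 0.99 Å at the end of the path.

Now N1. The bond to H1 shows a bond order of 0.61 for N1-H1 at the saddle point. The reactant has N1-H1 at 1.05 Å at the path's start. The saddle point has N1-H1 of length 1.15 Å in the transition structure, and the guess of 1.17 Å for N1-H1 ended up 0.02 Å too long. The potential stands in for ωB97M-V/def2-TZVPD. To match DFT on like steps, the energy of the saddle point was lowered by three tenths of a kcal/mol. Zero-point energy is missing from the electronic energies, and a hydrogen moves in this step.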